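What can you read at the reacting atoms in `FC(F)[C:3]#[N+:1][S-:4].[CH2:2]=[O:7]>>FC(F)[C:3]1=[N:1][S:4][O:7][CH2:2]1`? In the first partner, a difluoromethyl group stands on C3, the carbon end of the C3-N1 triple bond, and S4 is the terminal atom on N1. In formaldehyde, C2 carries two hydrogens and is double-bonded to O7. As drawn, from left to right, this step is a 1,3-dipolar cycloaddition of a nitrile sulfide to a carbonyl group. This way round is one of two ways in which these two partners could add; calculation alone does not settle which way such partners take in an experiment. Which atoms meet? You join C3 to C2 and S4 to O7, and those are the two bonds that form. What becomes of the old multiple bonds? C3-N1 becomes a double bond, and C2-O7 drops to a single bond. And the formal charges? N1 is drawn positive and S4 negative in the nitrile sulfide, and the product carries neither. The product is a five-membered ring, running C3, N1, S4, O7, C2. The geometries are those optimised in the gas phase, and a solvent model enters by single-point energies on them; all barriers rest on electronic energies from B3LYP-D3(BJ)/def2-SVP; barriers are heights above the separated molecules. This step has a barrier of 6.5 kcal/mol in the gas phase and one of 8.2 kcal/mol in a conductor-like polarizable continuum model of acetonitrile, and the shift is +1.7 kcal/mol. Looking at all 49 counted steps of this class, a median shift of +3.8 kcal/mol is found, and a span of +2.1 kcal/mol to +5.4 kcal/mol for eight of ten; this step does not belong to those counted and lies below that span; most steps with a note of their own were left out of such counts, and so was this one. For a further step that belongs to this class, the barrier in the conductor-like model of acetonitrile is estimated as the one in the gas phase plus 3.8 kcal/mol; the margin on that is 1.7 kcal/mol, the farthest that the span runs from its median; that margin is on the change of medium alone. Worked through for this step, 6.5 kcal/mol plus 3.8 kcal/mol equals 10.3 kcal/mol; the barrier computed in the conductor-like model of acetonitrile is 8.2 kcal/mol, a distance of 2.1 kcal/mol, outside the margin; the barrier in the gas phase, left as it is, lies 1.7 kcal/mol from the value computed in the conductor-like model of acetonitrile: nearer than the rule's estimate.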